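What does this nitrone do with this alkyne, and what margin belongs on a further step of its class?

Start with the groups drawn at the reacting atoms of `CC(C)(C)/[CH:1]=[N+:8](/C)[O-:9].FC(F)(F)[C:3]#[CH:5]>>CC(C)(C)[C@H:1]1[N:8](C)[O:9][CH:5]=[C:3]1C(F)(F)F`: a tert-butyl group and a hydrogen on C1, a methyl group and an oxygen on N8, a trifluoromethyl group on C3, and a hydrogen on C5. The step drawn here, read from left to right, is a 1,3-dipolar cycloaddition of a nitrone to an alkyne.

On the left stand two molecules. The nitrone has a carbon-nitrogen double bond, C1-N8, with a formal positive charge on N8 and a formal negative charge on O9. The alkyne is terminal, with a triple bond between C3 and C5. On the right stands one neutral molecule, whose five-membered ring runs through C1, N8, O9, C5 and C3. Two bonds form: C1-C3 joins the nitrone carbon to the inner alkyne carbon, and O9-C5 joins the nitrone oxygen to the terminal alkyne carbon. No pair of atoms bonded on the left stands unbonded on the right. C1-N8 drops to a single bond, and C3-C5 drops to a double bond inside the ring. C1 is a stereocentre in the product, drawn with one configuration.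

Only the level of the energy changes: the geometries are those of B3LYP-D3(BJ)/def2-SVP; each reaction energy is taken between the separate, relaxed molecules of the two sides; the energies are electronic, in the gas phase. The reaction energy of this step is -50.6 kcal/mol at B3LYP/def2-SVP, -59.3 kcal/mol at B3LYP-D3(BJ)/def2-SVP: the reaction energy shifts by -8.7 kcal/mol. Among the 416 steps counted for this class, the median shift is -6.9 kcal/mol, with eight of ten between -8.7 kcal/mol and -5.4 kcal/mol; this step, one of those counted, lies at the lower end of that span. For a further step of this class, the reaction energy at B3LYP-D3(BJ)/def2-SVP is estimated as the one at B3LYP/def2-SVP less 6.9 kcal/mol, with a margin of 1.8 kcal/mol, that span's farthest reach from its median; the margin tells how well the one level can stand in for the other in this class, not how accurate either is. This step by the rule: -50.6 kcal/mol less 6.9 kcal/mol comes to -57.5 kcal/mol; the value computed at B3LYP-D3(BJ)/def2-SVP is -59.3 kcal/mol, 1.8 kcal/mol away, inside the margin.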